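I start with what is drawn. The diene is `Cl[C:2]([CH:6]=[CH2:4])=[CH2:5]`. Its ends are two methylene carbons, C4 and C5. A chlorine sits on C2, the neighbour of C5. C6 bears only hydrogen. The partner is `N#C/[CH:9]=[CH:8]/Cl`. The cyano group sits on C9, the chlorine on C8, on opposite sides of the double bond.

Now the bonds. C4-C8 forms. C5-C9 forms. C6-C2 rises to a double bond. C4-C6, C2-C5 and C8-C9 each drop to a single bond. The result is `N#C[C@H]1CC(Cl)=CC[C@@H]1Cl`, a six-membered ring with the cyano group and one chlorine on adjacent saturated carbons. The reacting atoms form a ring of six atoms at the saddle point, and the approach is endo.

How high should the climb be? The forecaster reasoned that the cyano group would pull down the empty orbital of the alkene partner. It thought the chlorine on the diene would help only weakly. It expected the chlorine on C8 to take away some of the acceptor character. From known relatives of the cyano alkene it guessed a barrier somewhat raised by these two effects. For the reaction energy, the forecaster reasoned that two pi bonds would be traded for two sigma bonds, with a strong release of energy. It expected that release to be trimmed by the lost conjugation with the cyano group.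

I need a convention now: energies are given in electronic energy at ωB97M-V/def2-TZVP//B3LYP-D3(BJ)/def2-SVP in the gas phase, unless something else is named, and a barrier is counted from the separated molecules. With that fixed, the saddle point stands as a 21.5 kcal/mol barrier in electronic energy above the separated molecules at ωB97M-V/def2-TZVP//B3LYP-D3(BJ)/def2-SVP in the gas phase. On the height of the climb, the blind forecast of 21.0 kcal/mol for the barrier in electronic energy above the separated molecules at ωB97M-V/def2-TZVP//B3LYP-D3(BJ)/def2-SVP in the gas phase lies 0.5 kcal/mol under the calculated value and counts as a hit. The whole step comes out as a -49.8 kcal/mol reaction energy in electronic energy between the separate, relaxed molecules of the two sides at ωB97M-V/def2-TZVP//B3LYP-D3(BJ)/def2-SVP in the gas phase. The blind forecast of -36.0 kcal/mol for the reaction energy in electronic energy between the separate, relaxed molecules of the two sides at ωB97M-V/def2-TZVP//B3LYP-D3(BJ)/def2-SVP in the gas phase lies 13.8 kcal/mol over the calculated value.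

Next, the starting point. The two partners form a complex, and from there I find a 22.8 kcal/mol barrier in electronic energy above the complex of the two partners at ωB97M-V/def2-TZVP//B3LYP-D3(BJ)/def2-SVP in the gas phase. At the geometry's own level, counted from the complex of the two partners the barrier in electronic energy at B3LYP-D3(BJ)/def2-SVP in the gas phase is 2.5 kcal/mol higher than counted from the separated molecules. The depth of the complex is no sharp number here: in a double-zeta basis close partners borrow each other's basis functions, and that lowers both the complex and the transition state by a few kcal/mol against the separated molecules.

Then the level. I keep the geometries and change only the method: keeping the structures of the saddle point and of the minima on both sides as B3LYP-D3(BJ)/def2-SVP gave them, the barrier in electronic energy above the separated molecules in the gas phase is 15.2 kcal/mol at B3LYP-D3(BJ)/def2-SVP, 24.9 kcal/mol at B3LYP/6-31G(d), 20.9 kcal/mol at ωB97X-D/6-311+G(d,p), 23.1 kcal/mol at ωB97X-D/def2-TZVP and 21.5 kcal/mol at ωB97M-V/def2-TZVP. Against the geometry's own level, in electronic energy in the gas phase, the change from B3LYP-D3(BJ)/def2-SVP to B3LYP/6-31G(d)//B3LYP-D3(BJ)/def2-SVP raises the barrier, counted from the separated molecules, by 9.7 kcal/mol. Likewise, in electronic energy in the gas phase, the change from B3LYP-D3(BJ)/def2-SVP to ωB97X-D/def2-TZVP//B3LYP-D3(BJ)/def2-SVP raises the barrier, counted from the separated molecules, by 7.9 kcal/mol.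

The medium comes at the end. For toluene, going from the gas phase to the SMD (solvation model based on density) continuum model of toluene at B3LYP-D3(BJ)/def2-SVP, in electronic energy, moves the barrier, counted from the separated molecules, by 0.3 kcal/mol, which counts as about the same. For acetonitrile, going from the gas phase to the SMD (solvation model based on density) continuum model of acetonitrile at B3LYP-D3(BJ)/def2-SVP, in electronic energy, lowers the barrier, counted from the separated molecules, by 1.2 kcal/mol.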